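`C[C@@:2]1(C(F)(F)F)[CH2:6][C:1](=O)[O:5]1`

The bonds to watch are C6-C2, O5-C1, C6-C1 and C2-O5 in this reaction: `C[C@@:2]1(C(F)(F)F)[CH2:6][C:1](=O)[O:5]1>>C[C:2](C(F)(F)F)=[O:5].O=[C:1]=[CH2:6]`. The step drawn here, read from left to right, is a [2+2] cycloreversion of a beta-lactone to a ketene and a carbonyl compound.

The starting material is a beta-lactone, a four-membered ring of three carbons and one oxygen, and the ring runs C1, C6, C2, O5. C1 is the carbonyl carbon, carrying its oxygen outside the ring and joined within the ring to the oxygen O5 and to the methylene carbon C6. C2 is the other carbon bonded to O5. It is a quaternary stereocentre, carrying a methyl group and a trifluoromethyl group besides its ring bonds to C6 and O5. C6 carries two hydrogens and no other group. No atom in the drawn structures bears a formal charge.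

To take the ring apart, C6-C2 breaks and O5-C1 breaks. These two ring bonds share no atom. No bond forms between atoms that were unbonded in the reactant. The remaining two ring bonds stay in place: C6-C1 rises to a double bond, and C2-O5 rises to a double bond. One molecule thereby becomes two. C1 keeps its carbonyl oxygen and now has a methylene end at C6, in the ketene `C=C=O`. C2 keeps its methyl and trifluoromethyl groups and now bears O5 as a carbonyl oxygen, in the ketone `C[C:2](=[O:5])C(F)(F)F`. With three neighbours on C2, the stereocentre is gone.

Gas phase, electronic energies, barriers from the reactant at its lowest located minimum; the geometries come from B3LYP-D3(BJ)/def2-SVP. 55.9 kcal/mol at B3LYP-D3(BJ)/def2-SVP, 52.3 kcal/mol at B3LYP-D3(BJ)/def2-TZVP: this step's barrier moves by -3.6 kcal/mol between the two. The class's own record, 161 steps computed alike: a median move of -2.7 kcal/mol, eight of ten from -3.6 kcal/mol to -2.3 kcal/mol: this step lies at the lower edge of that span. In eight of ten or more of these steps the class's median, added to the barrier at B3LYP-D3(BJ)/def2-SVP, gave the barrier at B3LYP-D3(BJ)/def2-TZVP to within 0.9 kcal/mol: on a next step of the class computed alike allow for that much. For this step too the sum came within the allowance: 53.2 kcal/mol, 0.9 kcal/mol from its barrier at B3LYP-D3(BJ)/def2-TZVP.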